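I start with what is drawn. One partner in both reactions is `[O-:9][N+:6]#[C:3]Br`, with bromine on C3 and the chain C3, N6, O9. The alkene is `CC(=O)O[CH:5]=[C:2](C)C` in the acetoxy member and `C[C:2](C)=[CH:5]C=O` in the formyl member. In both alkenes C2 carries two methyl groups. C5 carries one hydrogen and the group that varies. The acetoxy group joins C5 through its oxygen, and the formyl group joins it through its carbon. So the change sits directly on a reacting atom. C3-C5 forms and O9-C2 forms, and the reacting atoms make a ring of five atoms.

The forecaster reasoned that C3 would be the electrophilic end of the dipole and O9 the nucleophilic end. The forecaster thought that the acetoxy group would donate into the alkene. The forecaster argued that the connectivity would work against that donation. C3 would have to bond to the very carbon bearing the donor. The forecaster thought that the formyl group would withdraw and make C2 the electrophilic site. O9 would then attach to that site. The forecaster concluded that the formyl member would have the lower barrier. It guessed a size for the gap as well.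

Energies come next. Unless something else is named, an energy here is an electronic energy at ωB97M-V/def2-TZVP on geometries from B3LYP-D3(BJ)/def2-SVP in the gas phase, and a barrier is counted from the separated molecules. The blind forecast that the formyl member would have the lower barrier holds: the barrier in electronic energy above the separated molecules at ωB97M-V/def2-TZVP//B3LYP-D3(BJ)/def2-SVP in the gas phase for the acetoxy member, 11.9 kcal/mol, is higher than that for the formyl member, 9.8 kcal/mol. Now the size of the gap. The blind forecast of 3.0 kcal/mol for the gap by which the formyl member would lie below the other, both barriers taken in electronic energy above the separated molecules at ωB97M-V/def2-TZVP//B3LYP-D3(BJ)/def2-SVP in the gas phase, came out 0.9 kcal/mol too large, which counts as a hit. In the calculation, the barrier in electronic energy above the separated molecules at ωB97M-V/def2-TZVP//B3LYP-D3(BJ)/def2-SVP in the gas phase of the acetoxy member lies 2.1 kcal/mol above that of the formyl member.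

I turn to the transition states. C5 carries the change, and the bond at C5 is C3-C5. C3-C5 at the transition state of the formyl member, 2.31 Å, is longer than that bond at the transition state of the acetoxy member, 2.26 Å. I go on to the other forming bond, O9-C2, at the dimethyl carbon. O9-C2 at the transition state of the acetoxy member, 2.41 Å, is longer than that bond at the transition state of the formyl member, 2.30 Å.

How far has each bond come? By bond order is meant the Wiberg bond order in the IAO basis, at B3LYP-D3(BJ)/def2-SVP. The two members are about the same in the share of its change in bond order that C3-C5 has made and the share of its change in bond order that O9-C2 has made, all at the transition state. I check the formyl member on its own. C3-C5 and O9-C2 are about equally far along at the transition state of the formyl member. Now the place on the path. The transition state is early in both members.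

Where does the step end? The product has a five-membered ring, with bromine on C3, a double bond from C3 to N6, and O9 joined to N6. The reaction energy in electronic energy between the separate, relaxed molecules of the two sides at ωB97M-V/def2-TZVP//B3LYP-D3(BJ)/def2-SVP in the gas phase for the acetoxy member, -59.7 kcal/mol, is lower than that for the formyl member, -55.3 kcal/mol.

I also look at the pair of barriers on the geometries themselves. The barrier in electronic energy above the separated molecules at B3LYP-D3(BJ)/def2-SVP in the gas phase for the formyl member, 5.5 kcal/mol, is lower than that for the acetoxy member, 6.6 kcal/mol.

Does the O9-C2 distance at the transition state go with the barrier?

In this pair the lower barrier in electronic energy above the separated molecules at ωB97M-V/def2-TZVP//B3LYP-D3(BJ)/def2-SVP in the gas phase goes with the shorter O9-C2 distance at the transition state.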